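`C[Si](C)(C)[c:4]1c(=O)o[cH:9][cH:6][cH:1]1.FC(F)[C:8]#[CH:7]>>C[Si](C)(C)[C@@:4]12C(=O)O[C@@H:9]([CH:6]=[CH:1]1)[CH:7]=[C:8]2C(F)F`

`O=c1o[cH:9][cH:6][cH:1][c:4]1C(F)(F)F.FC(F)[C:8]#[CH:7]>>O=C1O[C@H:9]2[CH:6]=[CH:1][C@:4]1(C(F)(F)F)[C:8](C(F)F)=[CH:7]2`

Taken from left to right as drawn, the one reaction is a Diels-Alder reaction of a 2-pyrone with an alkyne and so is the other.

In the trimethylsilyl member and the trifluoromethyl member alike, the left-hand side holds the same alkyne, with a difluoromethyl group on C8 and a hydrogen on C7, and a six-membered pyrone ring, a cyclic ester whose ring runs through C4, C1, C6, C9, the ring oxygen and the carbonyl carbon. The right-hand side of each reaction is a single bicyclic ester with C4 and C9 as its bridgeheads. Three bridges join these two atoms: one through C1 and C6, one through C8 and C7, and one through the carbonyl carbon and the ring oxygen. Two bonds form, the same in both members: C4-C8 and C9-C7. No bond breaks as drawn. C4-C1 drops to a single bond, C6-C9 drops to a single bond, and C1-C6 rises to a double bond. C8-C7 is a triple bond on the left-hand side and a double bond on the right-hand side. The one group that is changed is the substituent on C4: a trimethylsilyl group in the trimethylsilyl member, a trifluoromethyl group in the trifluoromethyl member. On the left-hand side this group stands on the ring carbon between C1 and the carbonyl carbon. On the right-hand side it stands on the bridgehead C4. On both sides it is attached directly to an atom whose bonds change, and C4 is one end of the new bond C4-C8.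

The level B3LYP-D3(BJ)/def2-SVP and electronic energy are common to the four reaction energies; two reaction energies within 1.0 kcal/mol of each other are too close to call; otherwise the more negative one is named as the lower; a reaction energy is, for both members, the difference between the separate, relaxed molecules of the two sides, left-hand side subtracted from right-hand side; the structures of reactants and products were optimised once, in the gas phase, and both media use them.

In the gas phase, -38.9 kcal/mol is computed as the reaction energy of the trimethylsilyl member, -40.4 kcal/mol as that of the trifluoromethyl member; the trifluoromethyl member's reaction energy is the lower of the two, by 1.5 kcal/mol.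

Taken in a conductor-like polarizable continuum model of toluene, the reaction energy is -37.7 kcal/mol in the trimethylsilyl member's case and -38.9 kcal/mol in the trifluoromethyl member's: a difference of 1.2 kcal/mol, and the trifluoromethyl member lies lower.

Subtracting the trimethylsilyl member's reaction energy from the trifluoromethyl member's gives the energy of a formal exchange: the trifluoromethyl member's reaction forwards, the trimethylsilyl member's backwards.

The step from the gas phase to the conductor-like model of toluene changes the reaction energy of the trimethylsilyl member by +1.2 kcal/mol and that of the trifluoromethyl member by +1.5 kcal/mol; with its sign, the difference is -1.5 kcal/mol before and -1.2 kcal/mol after the change, 0.3 kcal/mol apart.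

The count for this class covers 533 pairs built from 315 reactions: 0.3 kcal/mol is the median size of a difference's change, 1.1 kcal/mol that of a reaction energy's shift; in eight pairs out of ten the change is 0.5 kcal/mol or less; a lower member is named in the gas phase in 414 pairs; in the conductor-like model of toluene that member stays lower in 395, gives way in none, and the call is too close in 19; that count includes this pair.

For one more pair from the class, estimate the difference in the conductor-like model of toluene by the one in the gas phase; eight times out of ten the two lie within 0.5 kcal/mol; the ranking is kept in 395 of 414 ranked pairs; for a single reaction energy the median shift is 1.1 kcal/mol, two times the difference's 0.3 kcal/mol or more; the 0.5 kcal/mol reflects how the differences scatter, not how accurate the continuum model is.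

Carried over unchanged, this pair's difference would be off by 0.3 kcal/mol, within the 0.5 kcal/mol allowed; the ranking is the same both times: the trifluoromethyl member lies lower in the gas phase and in the conductor-like model of toluene.

How often such an estimate holds was counted on some computed cases of the class; for further cases it may hold less often.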